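A: How far can the median of a class stand in for one of its members? I have a case to try it on.
B: Start with the drawings, then.
A: The reactant is `CN[C@H](C#N)CO`, with labels `N#C[C@H](CO)[NH:4][CH3:8]`. A stereocentre carries a cyano group, a hydroxymethyl group and the nitrogen N4. N4 bears one hydrogen and the carbon C8, and H8 is one of the hydrogens on C8.
B: And the product?
A: It is `[CH2-][NH2+][C@H](C#N)CO`, with labels `N#C[C@H](CO)[NH2+:4][CH2-:8]`. The former H8 now sits on N4, which is drawn with a positive formal charge, and C8 is drawn with a negative one. C8-H8 breaks and N4-H8 forms. N4 and C8 stay bonded throughout, so the reacting atoms N4, C8 and H8 form a ring of three atoms at the transition state.
B: One hydrogen moves to the neighbouring atom. What makes this one of a class, and over what is the class counted?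
A: Here is the card's own wording.
The members of the class share this much: N4-H8 forms, and C8-H8 breaks, from one reactant molecule, in the data set of Grambow, Pattanaik and Green, computed anew at B3LYP-D3(BJ)/def2-SVP. Nothing else is shared by rule.
The numbers of the class are counted over 52 of the reactions of this class from the data set of Grambow, Pattanaik and Green that we have computed anew, drawn by lot, each with a path of our own that joins its two ends.
B: Before you quote energies, say how they are meant.
A: Throughout, energies are given in electronic energy at ωB97M-V/def2-TZVP//B3LYP-D3(BJ)/def2-SVP in the gas phase, unless something else is named, and a barrier is counted from the minimum at the reactant end of the path.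
B: How close does such a card come when it is tried on its own members?
A: That trial yields a mean absolute error of 8.9 kcal/mol for the card's own estimate of the barrier in electronic energy (the median of the other members), each member left out in turn.
B: Now the anchor itself.
A: The card has a median barrier of the class of 75.6 kcal/mol in electronic energy above the minimum at the reactant end of the path. At the bottom of the spread stands a 10th-percentile barrier of the class of 64.9 kcal/mol. For the step from end to end it has a median reaction energy of the class of 51.0 kcal/mol in electronic energy.
B: That median is not this reaction's barrier. What does the card say for your molecule when your molecule is kept out of the count?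
A: Here the class card's estimate of 75.3 kcal/mol for the barrier in electronic energy above the minimum at the reactant end of the path at ωB97M-V/def2-TZVP//B3LYP-D3(BJ)/def2-SVP in the gas phase, made without this reaction, came out 12.3 kcal/mol too low.
B: Give me the case's own values in full.
A: For this hydrogen shift the calculation finds a barrier of 87.6 kcal/mol in electronic energy above the minimum at the reactant end of the path at ωB97M-V/def2-TZVP//B3LYP-D3(BJ)/def2-SVP in the gas phase. The two minima are separated by a reaction energy of 68.7 kcal/mol in electronic energy between the minima at the two ends of the path at ωB97M-V/def2-TZVP//B3LYP-D3(BJ)/def2-SVP in the gas phase.
B: Where on the path does the saddle point lie?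
A: By the calculation, this is a late transition state.
B: Then the lengths. What does the class show for the two bonds at its saddle points?
A: For the forming bond the spread runs from a 10th-percentile N4-H8 length of 1.12 Å at the transition states of the class to a 90th-percentile N4-H8 length of 1.25 Å. For the breaking bond there is a median C8-H8 length of 1.39 Å.
B: And the card's estimates for your saddle point?
A: For the new bond, the class card's estimate of 1.18 Å for N4-H8 at the transition state, made without this reaction, came out 0.08 Å too long. For the old one, the class card's estimate of 1.39 Å for C8-H8 at the transition state, made without this reaction, came out 0.11 Å too short.
B: Close with the geometry of the case itself.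
A: The optimised saddle point has N4-H8 at 1.10 Å and C8-H8 at 1.50 Å at the transition state.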